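Exam question: trace the step `C/[C:1](c1cccc(C(F)(F)F)c1)=[S+:9]\[O-:7].FC(F)(F)[C:6]#[CH:5]>>C[C@@:1]1(c2cccc(C(F)(F)F)c2)[S:9][O:7][CH:5]=[C:6]1C(F)(F)F` from the reactant end to the product end, bond by bond.

The bonds change in a ring of five atoms: C1, S9 and O7 from one partner, and C5 and C6 from the other. As drawn, from left to right, this step is a 1,3-dipolar cycloaddition of a sulfine (a thiocarbonyl oxide) to an alkyne.

Now the structures. In the sulfine `C/[C:1](=[S+:9]\[O-:7])c1cccc(C(F)(F)F)c1`, C1 bears a methyl group and an aryl ring with a trifluoromethyl group at the meta position. C1 is double-bonded to S9, and S9 carries O7. As drawn, S9 has the formal positive charge and O7 the formal negative charge. In the alkyne `[CH:5]#[C:6]C(F)(F)F`, C6 bears a trifluoromethyl group, C5 bears the hydrogen, and a triple bond joins the two.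

Two bonds form, C1-C6 and O7-C5, and no bond breaks as drawn. C1-S9 drops to a single bond, and C6-C5 drops to a double bond. C1, S9 and O7 stay connected, so the product `C[C@@:1]1(c2cccc(C(F)(F)F)c2)[S:9][O:7][CH:5]=[C:6]1C(F)(F)F` holds the whole three-atom chain of the sulfine in a new ring, closed by C5 and C6. This product carries no formal charges. Its C6 keeps the trifluoromethyl group and is joined to C1; its C5 keeps the hydrogen and is joined to O7.

Along the path, barriers are counted from the complex of the two partners; unless something else is named they are given in electronic energy, in the gas phase, at B3LYP-D3(BJ)/def2-SVP. Throughout, bond orders are Wiberg bond orders in the IAO basis.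

The atoms to watch are C1 and C6, and O7 and C5. 1% into the stretch of the path in which the bonds change, the electronic energy at B3LYP-D3(BJ)/def2-SVP in the gas phase stands at 8.4 kcal/mol above the complex of the two partners; C1-C6 is 2.75 Å long (bond order 0.05), O7-C5 is 2.42 Å long (0.08).

Where does the transition state lie? The transition state lies at 37% of the stretch of the path in which the bonds change, and judged by how far the bond changes have come, the transition state is early.

How high is it? The calculation gives a barrier of 16.5 kcal/mol in electronic energy above the complex of the two partners at B3LYP-D3(BJ)/def2-SVP in the gas phase. Right beside it stands a barrier of 23.9 kcal/mol in electronic energy above the complex of the two partners at ωB97M-V/def2-TZVP//B3LYP-D3(BJ)/def2-SVP in the gas phase.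

Does the path run in a single stage or in several? The path has a single stage.

The atoms to read next are again C1, C6, O7 and C5. 51% into the stretch of the path in which the bonds change, the electronic energy at B3LYP-D3(BJ)/def2-SVP in the gas phase stands at 12.1 kcal/mol above the complex of the two partners; C1-C6 is 2.23 Å long (bond order 0.45), O7-C5 is 1.80 Å long (0.63).

The point at 51% of that stretch is not the path's end: its energy stands 67.7 kcal/mol above the minimum at the product end of the path. The step has a reaction energy in electronic energy between the minima at the two ends of the path at B3LYP-D3(BJ)/def2-SVP in the gas phase that comes to -55.6 kcal/mol.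

Do the two new bonds, C1-C6 and O7-C5, change together or one after the other? C1-C6 reaches half of its change at 54% of the stretch of the path in which the bonds change, and O7-C5 reaches half of its change at 48% of that stretch. Oxidised sulfur needs a larger basis than def2-SVP. On the same geometries the more reliable ωB97M-V/def2-TZVP gives this step a reaction energy of -48.1 kcal/mol.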